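The starting ether `C[c:1]1[c:12]([O:3][CH2:9][CH:7]=[CH2:11])[c:8](C)c[cH:10][cH:5]1` carries an allyl chain on O3, and O3 is bonded to the ring carbon C12. Both ring neighbours of C12, namely C1 and C8, bear a methyl group. The allyl chain runs from the methylene carbon C9 through C7 to the terminal methylene carbon C11, which has only hydrogen atoms on it. In the product `C[C@:1]1([CH2:11][CH:7]=[CH2:9])[C:12](=[O:3])[C:8](C)=C[CH:10]=[CH:5]1` the chain is attached to C1 through C11, C1 has four carbon neighbours, and C12 is a carbonyl carbon. Reading one structure against the other, C1-C11 forms and O3-C9 breaks. C12-O3 rises to a double bond, C9-C7 rises to a double bond, and C7-C11 drops to a single bond. The six atoms C1, C12, O3, C9, C7 and C11 make up the ring of reacting atoms at the transition state. That ring can take two shapes, boat and chair. The bonds that change and the product are the same in both, and the two paths go by these two names.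

From the structures alone, the forecaster reasoned that the boat shape would bring the middle allyl carbon into an eclipsed relation with the ring and its pi system. It reasoned that this would add repulsion and would give poorer overlap at the two changing bonds. The forecaster thought that the flat, rigid arene would force part of the six-atom ring to be flat in either shape, which should reduce the difference between the two. The forecaster argued that the methyl group at the migration terminus would lie close to the allyl fragment in the boat and would be kept apart from it in the chair. It thought that the unsubstituted chain end would offer nothing that could reverse the order. The forecaster expected that the chair path would have the lower barrier.

For what follows, energies are given in electronic energy at ωB97M-V/def2-TZVP//B3LYP-D3(BJ)/def2-SVP in the gas phase, unless something else is named, and a barrier is counted from the reactant at its lowest located minimum. As to the order of the two barriers, the blind forecast that the chair path would have the lower barrier holds: the barrier in electronic energy above the reactant at its lowest located minimum at ωB97M-V/def2-TZVP//B3LYP-D3(BJ)/def2-SVP in the gas phase on the boat path, 42.1 kcal/mol, is higher than that on the chair path, 37.5 kcal/mol. The blind forecast of 3.5 kcal/mol for the gap by which the chair path would lie below the other, both barriers taken in electronic energy above the reactant at its lowest located minimum at ωB97M-V/def2-TZVP//B3LYP-D3(BJ)/def2-SVP in the gas phase, came out 1.1 kcal/mol too small, which counts as a hit. In the calculation, the barrier in electronic energy above the reactant at its lowest located minimum at ωB97M-V/def2-TZVP//B3LYP-D3(BJ)/def2-SVP in the gas phase of the chair path lies 4.6 kcal/mol below that of the boat path, and the chair path is favoured over the boat path, of the paths computed. Both paths end at one and the same product, and the reaction energy in electronic energy between the separate, relaxed molecules of the two sides at ωB97M-V/def2-TZVP//B3LYP-D3(BJ)/def2-SVP in the gas phase on the boat path, 6.4 kcal/mol, and that on the chair path, 6.4 kcal/mol, are about the same.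

What sets the two saddle points apart is a question of bond orders and charges; by bond order is meant the Wiberg bond order in the IAO basis, by charge the IAO charge, at B3LYP-D3(BJ)/def2-SVP. On the position along the path, the transition state is central in both paths. Within each shape the two sigma bonds can be set side by side: at the boat transition state, C1-C11 is less advanced than O3-C9, and O3-C9 is further along than C1-C11 at the chair transition state. Across the two shapes, the two paths are about the same in the share of its change in bond order that C1-C11 has made, the charge on C1, the charge on O3 and the charge on C11, all at the transition state. The breaking bond differs between them: the share of its change in bond order that O3-C9 has made at the boat transition state, 77%, is larger than that at the chair transition state, 70%. The carbon that leaves oxygen differs as well, for the charge on C9 at the chair transition state, -0.15 e, is more positive than that at the boat transition state, -0.18 e. At the level of the geometries themselves, the barrier in electronic energy above the reactant at its lowest located minimum at B3LYP-D3(BJ)/def2-SVP in the gas phase on the chair path, 30.7 kcal/mol, is lower than that on the boat path, 34.0 kcal/mol.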